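Can the sulfur of this molecule get from its oxygen link to the far end of the carbon chain in a single move? The reaction as drawn is `C[S@:8](=O)[O:4][CH2:1][C:5]#[C:9]c1ccoc1>>C[S@:8](=O)(=[O:4])[C:9](c1ccoc1)=[C:5]=[CH2:1]`. As drawn, from left to right, this step is a [2,3] rearrangement of a propargyl sulfinate to an allenyl sulfone.

Start with what the drawing settles. On the left, S8 carries a methyl group and a doubly bonded oxygen, and it is tied through O4 to the methylene carbon C1. C1 is joined to C5, and C5 is triple-bonded to C9, which bears the furan ring. On the right, S8 sits directly on C9, and C9, C5 and C1 make up an allene. So C9-S8 forms and C1-O4 breaks. Along the chain, C5-C1 rises to a double bond and C9-C5 drops to a double bond, while O4-S8 rises to a double bond. The reacting atoms S8, O4, C1, C5 and C9 make up the ring of the transition state, a ring of five atoms.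

Two things remain open from the drawing alone. Is there an intermediate anywhere between the two sides? And if sulfur and oxygen change partners, what happens to the charge on them?

On the first of these, the path runs in one stage. Bond orders are Wiberg bond orders in the IAO basis and charges are IAO charges, at B3LYP-D3(BJ)/def2-SVP.

So what does the saddle point look like? The ends of the path offer the reference values, with C1-O4 measuring 1.43 Å at the reactant end of the path and C9-S8 measuring 1.83 Å at the product end of the path. The saddle point itself has 2.35 Å for C9-S8 and 1.94 Å for C1-O4 at the transition state. How far has each bond come in terms of bonding? Here C9-S8 stands at 39% of its change in bond order, and C1-O4 stands at 53% of its change in bond order. The two forming and breaking bonds have made 46% of their change in bond order on average, and the transition state is central.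

What of the chain between the two reacting ends? The same structure has a C5-C1 bond order of 1.43 at the transition state and a C9-C5 bond order of 2.24.

Now the charge. Does O4 take up electrons as it parts from C1? The calculation has O4 with a charge of -0.57 e at the reactant end of the path and O4 with a charge of -0.72 e at the transition state. On the sulfur side, the path has S8 with a charge of 1.24 e at the reactant end of the path and S8 with a charge of 1.48 e at the transition state.

What remains is the price of all this, and where the step ends. Unless something else is named, an energy here is a free energy (harmonic, 1 M) at ωB97M-V/def2-TZVP on geometries from B3LYP-D3(BJ)/def2-SVP in the gas phase, and a barrier is counted from the reactant at its lowest located minimum. The climb comes out as a 34.9 kcal/mol barrier above the reactant at its lowest located minimum, in free energy (harmonic, 1 M) at ωB97M-V/def2-TZVP//B3LYP-D3(BJ)/def2-SVP in the gas phase. At the far side, the step ends with a reaction energy between the reactant and the product, each at its lowest located minimum, in free energy (harmonic, 1 M) at ωB97M-V/def2-TZVP//B3LYP-D3(BJ)/def2-SVP in the gas phase that comes to -10.3 kcal/mol.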